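`N#C[C@H:8]1[C:3](=O)[CH:6]=[C:9]1OC(F)(F)F`

A cyano group sits on C8 and a trifluoromethoxy group on the neighbouring C9. C3, the other ring neighbour of C8, carries the carbonyl oxygen. C6 bears one hydrogen, is singly bonded to C3 and is doubly bonded to C9. C8 also bears one hydrogen and is the one stereocentre drawn. The ring of the reactant has four carbon atoms. The step as drawn is `N#C[C@H:8]1[C:3](=O)[CH:6]=[C:9]1OC(F)(F)F>>N#C/[CH:8]=[C:9](\OC(F)(F)F)[CH:6]=[C:3]=O`. As drawn, from left to right, this step is an electrocyclic ring opening of a cyclobutenone to a vinylketene.

The structures show what has to change. C3-C8 breaks, C3-C6 and C9-C8 each rise to a double bond, and C6-C9 drops to a single bond. One bond breaks and none forms, while the other three only change their order. Breaking C3-C8 leaves an open chain running through C8, C9, C6 and C3, so the carbonyl oxygen stands at one end and the cyano group at the other. The double bond drawn between C8 and C9 has the cyano group trans to the arm that holds C6.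

The forecaster pictured the cyano group on C8 as a pi acceptor. It reasoned that this group would lower the barrier only mildly through conjugation with the developing double bond. The forecaster thought that the oxygen lone pair on C9 should help the transition state a little. It argued that the trifluoromethyl tail would temper that donation. The forecaster assumed that the parent opening would be fairly demanding. It inferred that a modest acceptor and a weak donor would leave that demand largely in place. The position of the transition state was a separate matter. The forecaster reasoned that the breaking bond would have to stretch well past its equilibrium length for the new pi system to take over. It also expected a strongly stabilized product. The forecaster concluded that the transition state would lie roughly midway. The forecaster pictured a smooth path over a single saddle, with no intermediate plateau.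

Following the path calls for two conventions. Barriers are counted from the minimum at the reactant end of the path; unless something else is named they are given in electronic energy, in the gas phase, at B3LYP-D3(BJ)/def2-SVP. Charges are IAO charges and bond orders are Wiberg bond orders in the IAO basis.

The bond to watch is the one that breaks. How far has C3-C8 stretched as the climb nears its top? At 51% of the stretch of the path in which the bonds change the electronic energy at B3LYP-D3(BJ)/def2-SVP in the gas phase is 14.9 kcal/mol above the minimum at the reactant end of the path, with C3-C8 at 2.06 Å (bond order 0.47).

Where, then, does the transition state lie, and how does that place compare with the progress of the breaking bond? The transition state comes at 58% of the stretch of the path in which the bonds change, and C3-C8 is half changed at 53% of that stretch. The blind forecast that the transition state would be central holds: judged by how far the bond changes have come, the transition state is central.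

How high is the saddle point? The calculation gives a barrier in electronic energy above the minimum at the reactant end of the path at B3LYP-D3(BJ)/def2-SVP in the gas phase that comes to 15.3 kcal/mol. Beside it stands a barrier in electronic energy above the minimum at the reactant end of the path at ωB97M-V/def2-TZVP//B3LYP-D3(BJ)/def2-SVP in the gas phase that comes to 19.4 kcal/mol. On the height of the saddle point, the blind forecast of 27.0 kcal/mol for the barrier in electronic energy above the minimum at the reactant end of the path at B3LYP-D3(BJ)/def2-SVP in the gas phase lies 11.7 kcal/mol over the calculated value. Concerning the course of the bond changes, the blind forecast that the path would run in one stage holds: along the path the bonds change in one stage.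

What remains of the breaking bond on the far side of the saddle point? At 98% of the stretch of the path in which the bonds change the electronic energy at B3LYP-D3(BJ)/def2-SVP in the gas phase is 6.5 kcal/mol above the minimum at the reactant end of the path, with C3-C8 at 2.50 Å (bond order 0.09). The point at 98% of that stretch is not the path's end: its energy stands 12.8 kcal/mol above the minimum at the product end of the path. The calculation puts the whole step at a -6.3 kcal/mol reaction energy in electronic energy between the minima at the two ends of the path at B3LYP-D3(BJ)/def2-SVP in the gas phase.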